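Before any energy comes in, what can be read off the drawings alone? In `C[C:8](Oc1ccccc1)=[CH2:2]` the double bond joins C2, a bare methylene end, to C8, and C8 carries a methyl group and a phenoxy group, with the oxygen sitting directly on that carbon. In `[CH:7]#[N+:4][NH-:6]` a chain of three heavy atoms waits: C7 bears one hydrogen and a triple bond to N4, N4 has the positive formal charge, and N6 bears one hydrogen and the negative formal charge. The reacting ends of this chain are C7 and N6, and the reacting ends of the partner are C2 and C8. That leaves two ways of joining them, and each closes a ring of five atoms.

The substituted carbon at carbon path is drawn as `[CH:7]#[N+:4][NH-:6].C[C:8](Oc1ccccc1)=[CH2:2]>>C[C@:8]1(Oc2ccccc2)[CH:7]=[N:4][NH:6][CH2:2]1`. Here C7-C8 forms and N6-C2 forms, and the ring of `C[C@:8]1(Oc2ccccc2)[CH:7]=[N:4][NH:6][CH2:2]1` has C8 next to C7. The substituted carbon at nitrogen path is drawn as `[CH:7]#[N+:4][NH-:6].C[C:8](Oc1ccccc1)=[CH2:2]>>C[C@:8]1(Oc2ccccc2)[NH:6][N:4]=[CH:7][CH2:2]1`. Here C7-C2 forms and N6-C8 forms, and the ring of `C[C@@:8]1(Oc2ccccc2)[CH2:2][CH:7]=[N:4][NH:6]1` has C8 next to N6. On either path the double bond between C2 and C8 drops to a single bond, and the triple bond between C7 and N4 drops to a double bond.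

From the structures alone, what should one expect? The forecaster reasoned that the phenoxy oxygen would donate into the double bond and make C2 the nucleophilic end. It reasoned that C7 would be the electrophilic end of the dipole. The forecaster argued that joining C7 to C2 would leave positive character on C8 for the oxygen to stabilise. The forecaster thought that the other orientation would fight this polarisation and would bring the methyl and phenoxy groups up against C7. The forecaster expected that the substituted carbon at nitrogen path would have the lower barrier, and it guessed a size for the gap.

What follows is electronic energy at ωB97M-V/def2-TZVP on geometries from B3LYP-D3(BJ)/def2-SVP in the gas phase, with each barrier counted from the separated molecules, wherever nothing else is named. The blind forecast that the substituted carbon at nitrogen path would have the lower barrier holds: the barrier in electronic energy above the separated molecules at ωB97M-V/def2-TZVP//B3LYP-D3(BJ)/def2-SVP in the gas phase on the substituted carbon at nitrogen path, 9.0 kcal/mol, is lower than that on the substituted carbon at carbon path, 14.0 kcal/mol. On the size of the gap, the blind forecast of 5.0 kcal/mol for the gap by which the substituted carbon at nitrogen path would lie below the other, both barriers taken in electronic energy above the separated molecules at ωB97M-V/def2-TZVP//B3LYP-D3(BJ)/def2-SVP in the gas phase, came out exactly right, which counts as a hit.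

Two barriers say nothing yet about what happens at the saddle points, so what has to be known next is how far each new bond has come. That question needs a measure. The bond orders are of Wiberg's kind, in the IAO basis and the charges are IAO charges, at B3LYP-D3(BJ)/def2-SVP. Take the substituted carbon at carbon path. In the optimised structure, C7-C8 stands at 28% of its change in bond order at the transition state of the substituted carbon at carbon path, while N6-C2 stands at 25% of its change in bond order. The substituted carbon at nitrogen path needs the same check. Here C7-C2 stands at 31% of its change in bond order at the transition state of the substituted carbon at nitrogen path, while N6-C8 stands at 11% of its change in bond order. Which of these two stands further on? At the transition state of the substituted carbon at nitrogen path, C7-C2 is further along than N6-C8. And where do the saddle points lie along their paths? The transition state is early in both paths.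

What does the comparison of the two paths come to? The substituted carbon at nitrogen path is favoured over the substituted carbon at carbon path, of the paths computed. In the calculation, the barrier in electronic energy above the separated molecules at ωB97M-V/def2-TZVP//B3LYP-D3(BJ)/def2-SVP in the gas phase of the substituted carbon at nitrogen path lies 5.0 kcal/mol below that of the substituted carbon at carbon path. A sceptic will ask what the level used for the geometries gives for the same pair. The barrier in electronic energy above the separated molecules at B3LYP-D3(BJ)/def2-SVP in the gas phase on the substituted carbon at nitrogen path, 4.3 kcal/mol, is lower than that on the substituted carbon at carbon path, 9.2 kcal/mol. And what of the two products? The reaction energy in electronic energy between the separate, relaxed molecules of the two sides at ωB97M-V/def2-TZVP//B3LYP-D3(BJ)/def2-SVP in the gas phase on the substituted carbon at carbon path, -62.3 kcal/mol, is higher than that on the substituted carbon at nitrogen path, -68.6 kcal/mol.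

What remains is to look for a difference between the two transition states themselves. Start at C7. The charge on C7 at the transition state of the substituted carbon at carbon path, -0.14 e, and that at the transition state of the substituted carbon at nitrogen path, -0.15 e, are about the same. The next atom to ask about is N6. The charge on N6 at the transition state of the substituted carbon at nitrogen path, -0.44 e, is more negative than that at the transition state of the substituted carbon at carbon path, -0.36 e. Does the barrier go along with the charge on N6 at the transition state?

In this pair the lower barrier in electronic energy above the separated molecules at ωB97M-V/def2-TZVP//B3LYP-D3(BJ)/def2-SVP in the gas phase goes with the more negative charge on N6 at the transition state.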